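Student: One saddle point, several quoted barriers: what does "the barrier" of this addition actually mean?

Tutor: Begin with the bonds, reading them off the drawn step, `C=C[O-:4].N[C:6](=O)[CH:1]=[CH2:5]>>C=C[O:4][CH2:5]/[CH:1]=[C:6](\N)[O-]`. O4-C5 forms. C5-C1 drops to a single bond, as does the carbonyl bond from C6 to its oxygen, and C1-C6 gains double-bond character. Now look at the two ends of the change. O4 carries the negative charge in the small anion, and C5 is the terminal methylene of the amide. In the product the negative charge stands on the oxygen attached to C6, and that carbon also bears the nitrogen. Two molecules have become one.

As drawn, from left to right, this step is a conjugate addition to an unsaturated carbonyl compound.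

What has to be settled? How high does the saddle point stand on the way from these two molecules to the one product? What happens to that height as we pass from one kind of energy to the next? And where does the step end?

Every figure that comes now belongs to the same saddle point. We need a convention for them: the level is ωB97M-V/def2-TZVP//B3LYP-D3(BJ)/ma-def2-SVP (with p functions on hydrogen) in a conductor-like polarizable continuum model of dimethyl sulfoxide and the energies are given in electronic energy, unless something else is named; a barrier is counted from the separated molecules; the geometries were optimised in that medium too.

Start with the bare electronic energy: the saddle point carries a barrier in electronic energy above the separated molecules at ωB97M-V/def2-TZVP//B3LYP-D3(BJ)/ma-def2-SVP (with p functions on hydrogen) in a conductor-like polarizable continuum model of dimethyl sulfoxide that comes to 8.7 kcal/mol.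

Now the vibrations enter through zero-point energy, and the step has a barrier in electronic energy with zero-point energy above the separated molecules at ωB97M-V/def2-TZVP//B3LYP-D3(BJ)/ma-def2-SVP (with p functions on hydrogen) in a conductor-like polarizable continuum model of dimethyl sulfoxide that comes to 10.4 kcal/mol. Going from electronic energy to electronic energy with zero-point energy at B3LYP-D3(BJ)/ma-def2-SVP (with p functions on hydrogen) in a conductor-like polarizable continuum model of dimethyl sulfoxide raises the barrier, counted from the separated molecules, by 1.7 kcal/mol.

Enthalpy is the next kind, and here the calculation finds a barrier in enthalpy above the separated molecules at ωB97M-V/def2-TZVP//B3LYP-D3(BJ)/ma-def2-SVP (with p functions on hydrogen) in a conductor-like polarizable continuum model of dimethyl sulfoxide that comes to 9.8 kcal/mol. Going from electronic energy to enthalpy at B3LYP-D3(BJ)/ma-def2-SVP (with p functions on hydrogen) in a conductor-like polarizable continuum model of dimethyl sulfoxide raises the barrier, counted from the separated molecules, by 1.1 kcal/mol.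

The quantity that enters the rate constant comes next: the work it takes, at a chosen temperature, to bring the reacting molecules to the saddle point, with heat and disorder both counted.

Here the saddle point carries a barrier in free energy (harmonic, 1 atm) above the separated molecules at ωB97M-V/def2-TZVP//B3LYP-D3(BJ)/ma-def2-SVP (with p functions on hydrogen) in a conductor-like polarizable continuum model of dimethyl sulfoxide that comes to 21.4 kcal/mol. Going from electronic energy to free energy (harmonic, 1 atm) at B3LYP-D3(BJ)/ma-def2-SVP (with p functions on hydrogen) in a conductor-like polarizable continuum model of dimethyl sulfoxide raises the barrier, counted from the separated molecules, by 12.7 kcal/mol.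

The low modes can be treated another way, and that treatment brings a barrier in free energy (low modes after Grimme, 1 atm) above the separated molecules at ωB97M-V/def2-TZVP//B3LYP-D3(BJ)/ma-def2-SVP (with p functions on hydrogen) in a conductor-like polarizable continuum model of dimethyl sulfoxide that comes to 22.2 kcal/mol. Going from electronic energy to free energy (low modes after Grimme, 1 atm) at B3LYP-D3(BJ)/ma-def2-SVP (with p functions on hydrogen) in a conductor-like polarizable continuum model of dimethyl sulfoxide raises the barrier, counted from the separated molecules, by 13.5 kcal/mol.

One choice is still open, the standard state. With harmonic modes the new state brings a barrier in free energy (harmonic, 1 M) above the separated molecules at ωB97M-V/def2-TZVP//B3LYP-D3(BJ)/ma-def2-SVP (with p functions on hydrogen) in a conductor-like polarizable continuum model of dimethyl sulfoxide that comes to 19.5 kcal/mol. With the low modes after Grimme it brings a barrier in free energy (low modes after Grimme, 1 M) above the separated molecules at ωB97M-V/def2-TZVP//B3LYP-D3(BJ)/ma-def2-SVP (with p functions on hydrogen) in a conductor-like polarizable continuum model of dimethyl sulfoxide that comes to 20.3 kcal/mol.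

Finally, where does the step lead? The step has a reaction energy in electronic energy between the minima at the two ends of the path at ωB97M-V/def2-TZVP//B3LYP-D3(BJ)/ma-def2-SVP (with p functions on hydrogen) in a conductor-like polarizable continuum model of dimethyl sulfoxide that comes to 13.4 kcal/mol. The path has a reaction energy in electronic energy between the minima at the two ends of the path at B3LYP-D3(BJ)/ma-def2-SVP (with p functions on hydrogen) in a conductor-like polarizable continuum model of dimethyl sulfoxide that comes to 15.5 kcal/mol.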